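At the reactant end of the path, before any bond has started to change, there is one molecule: a ketone with a four-membered ring and a propyl chain on that ring, `CCC[C@H:4]1[CH2:2][CH2:9][C:7]1=O`. The whole step as drawn is `CCC[C@H:4]1[CH2:2][CH2:9][C:7]1=O>>CCC[CH:4]=[C:7]=O.[CH2:2]=[CH2:9]`. The step drawn here, read from left to right, is a [2+2] cycloreversion of a cyclobutanone to a ketene and an alkene.

Walk round the ring as drawn, starting from the carbon with the chain. C4 carries the propyl chain and one hydrogen, and its ring neighbours are C2 and C7. C2 is a plain methylene group, bonded to C4 and C9. C9 is another methylene group, bonded to C2 and C7. Neither of them carries any substituent. C7 is the carbonyl carbon: it holds the oxygen, has no hydrogen, and is bonded to C4 and C9. Apart from the carbonyl oxygen, then, the ring has one substituent, the propyl chain, and it stands on C4, directly next to the carbonyl carbon. C4 is also the one stereocentre drawn in the reactant.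

Now the bonds. One molecule goes in and two come out, and two ring bonds break, the two that share no atom. C4-C2 breaks and C9-C7 breaks. The four ring atoms come apart as two pairs.

One pair is C4 and C7. C4-C7 rises to a double bond, and C7 keeps its oxygen. With the propyl chain still on C4, this pair is the ketene `CCC[CH:4]=[C:7]=O`. The drawn stereocentre is gone in that product: C4 there holds one hydrogen, the propyl chain and the double bond to C7.

The other pair is C2 and C9. C2-C9 rises to a double bond. This pair is ethene, `[CH2:2]=[CH2:9]`, with two hydrogens on each carbon and no substituent.

No hydrogen moves in this step, and the three carbons of the propyl chain stay as they are. A carbon count closes the books: seven in the cyclobutanone, five in the ketene, two in ethene. The two breaking bonds join different partners. C4-C2 joins the carbon with the chain to a methylene group, and C9-C7 joins a methylene group to the carbonyl carbon.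

How far a bond has come means the share that it has made of its change in Wiberg bond order between the path's two ends; energies are electronic, at B3LYP-D3(BJ)/def2-SVP, in the gas phase, counted from the minimum at the reactant end of the path. 50.8 kcal/mol is the barrier, +27.1 kcal/mol the reaction energy. The saddle point has C4-C2 at 2.59 Å (bond order 0.27) and C9-C7 at 1.78 Å (bond order 0.56). At the saddle point the two breaking bonds have come 57% of their way on the mean; its class, 32 steps computed alike, has a median of 52%, with eight of ten from 49% to 56%: this step lies at the upper edge of that span. Halved at the median of their reaction energies, +22.7 kcal/mol, these steps show a median of 51% at the saddle points of the less uphill half and of 52% in the other half: in this class the two halves do not part clearly; this step is of the more uphill half. Its class beside two others computed alike, in the order of their median reaction energies; each gives that median and the median of how far the bonds have come at the saddle points: 410 steps of the kind a 1,3-dipolar cycloaddition of a nitrile sulfide to an alkene: -33.6 kcal/mol, 27%; 94 steps of the kind a six-electron ring closure of a dienylketene to a cyclohexa-2,4-dienone: -28.2 kcal/mol, 28%; this step's own class, 32 steps: +22.7 kcal/mol, 52%. Of every 100 steps of this step's class 97 have the bond in C4-C2's place further along at the saddle point, 0 the one in C9-C7's place, and in 3 the two are level or no call can be made; in this step C4-C2 is the further along. At the more reliable ωB97M-V/def2-TZVP the median reaction energy for the 1,3-dipolar cycloaddition of a nitrile sulfide to an alkene would be about -44 kcal/mol in place of -33.6 kcal/mol.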